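`C[Si](C)(C)[N:5]=[N+:8]=[N-:4].FC(F)C[C:6]#[CH:1]`

Notes to self on this step. The ring to keep in mind has five atoms: N5, N8 and N4 from the azide `C[Si](C)(C)[N:5]=[N+:8]=[N-:4]`, C6 and C1 from the alkyne `FC(F)C[C:6]#[CH:1]`. The whole step as drawn: `C[Si](C)(C)[N:5]=[N+:8]=[N-:4].FC(F)C[C:6]#[CH:1]>>C[Si](C)(C)[n:5]1[n:8][n:4][cH:1][c:6]1CC(F)F`. The step drawn here, read from left to right, is a 1,3-dipolar cycloaddition of an azide to an alkyne.

Reading the partners off the drawing. In the azide, N5 carries the trimethylsilyl group, N8 stands in the middle of the nitrogen chain with a formal plus charge, and N4 is the end nitrogen with a formal minus charge. In the alkyne, C1 is the terminal carbon and holds the one hydrogen, while C6 carries a methylene that leads on to a carbon with two fluorines. C6 and C1 are joined by a triple bond. Two bonds form: N5-C6 and N4-C1. Both close the same ring, so the drawn product has three nitrogens and two carbons in a five-membered ring, with the silyl group on N5 and the difluoroethyl chain on C6. These two substituted ring atoms are neighbours, joined by the new N5-C6 bond. C1 keeps its hydrogen, and N8 is bonded to N5 and N4 and carries no substituent. The fluorines and the methyl groups on silicon play no drawn part: their bonds are the same on both sides of the arrow.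

Conventions for everything below: unless something else is named, barriers are counted from the complex of the two partners and given in electronic energy, in the gas phase, at B3LYP-D3(BJ)/def2-SVP. Also, the bond orders are of Wiberg's kind, in the IAO basis.

Watch N5 with C6 and N4 with C1 along the path: at 2% of the stretch of the path in which the bonds change, the electronic energy at B3LYP-D3(BJ)/def2-SVP in the gas phase is 14.0 kcal/mol above the complex of the two partners, with N5-C6 at 2.44 Å (bond order 0.07), N4-C1 at 2.48 Å (0.07).

Where on the path does the transition state lie? The transition state lies at 33% of the stretch of the path in which the bonds change.

And how high does it stand? The calculation gives a 22.2 kcal/mol barrier at B3LYP-D3(BJ)/def2-SVP in the gas phase, in electronic energy, above the complex of the two partners. Beside that figure goes a 26.3 kcal/mol barrier at ωB97M-V/def2-TZVP//B3LYP-D3(BJ)/def2-SVP in the gas phase, in electronic energy, above the complex of the two partners.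

How far have the two forming bonds come at the transition state? Early or late is judged here by the bond orders: on average the two forming bonds have come 24% of their way at the transition state (early under 40%, late over 60%), which makes it early; the place on the way, in per cent of the stretch, is a second measure.

Worth writing down as well: along the path the bonds change in one stage.

What do N5-C6 and N4-C1 look like on the other side of the saddle point? At 96% of the stretch of the path in which the bonds change, the electronic energy at B3LYP-D3(BJ)/def2-SVP in the gas phase is 41.2 kcal/mol below the complex of the two partners, with N5-C6 at 1.52 Å (bond order 1.13), N4-C1 at 1.42 Å (1.24). The point at 96% of that stretch is not the path's end: its energy stands 19.9 kcal/mol above the minimum at the product end of the path. For the step as a whole, the calculation finds a -61.1 kcal/mol reaction energy at B3LYP-D3(BJ)/def2-SVP in the gas phase, in electronic energy, between the minima at the two ends of the path.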